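Every bond survives the step, each atom keeps its partners, and the drawing of the start serves equally for the end; what alters is the placement of groups about the amide link. Compound P, `C=[C:1](Br)[C:4](=[O:2])[NH:6][c:3]1ccc(/C=C/C(=O)c2cccs2)cc1`, bears on its carbonyl carbon C4 the alkenyl carbon C1, which holds a bromine atom and a terminal methylene group, while N6 holds the hydrogen H6 and a benzene ring through C3, with a propenone chain ending in a thiophene ring at the para position. Compound Q, `Cc1c[c:8]([C:10]([NH:7][c:12]2cc(Oc3ccc4nc(NC(=O)C5CC5)nn4c3)cc(C)[cH:13]2)=[O:11])n(C)n1`, bears on its carbonyl carbon C10 a pyrazole ring through C8, with methyl groups on the ring, while N7 holds the hydrogen H7 and a benzene ring through C12; that ring carries a methyl group and an ether link to a fused ring system with a cyclopropane amide. Each shows a rotation around the bond from carbon to nitrogen in an N-aryl amide. Alike at the moving part are the carbonyl group, the hydrogen on nitrogen and an aryl carbon on nitrogen whose ring has hydrogens at both ortho positions. The acyl side differs: an open bromoalkenyl group in compound P, an aromatic ring in compound Q, with a methyl-bearing ring nitrogen attached to C8. The origin of both energies and geometries is OrbMol v2, which is a neural network potential. The side of O2 of compound P is held by C3 before the turn and by H6 after the turn. The dihedral angle O2-C4-N6-H6 of compound P goes from about 180° before the turn to 72° at the saddle and to about 5° after the turn, and the torsion angle O2-C4-N6-C3 of compound P goes from about 0° before the turn to -64° at the saddle and to about -160° after the turn. At the transition state both groups on N6 of compound P lean toward O2, one on each face of the carbonyl plane. Before the turn C4-N6 of compound P is 1.36 Å, at the transition state 1.43 Å, after the turn 1.37 Å, and C4-O2 of compound P goes from 1.21 Å before the turn to 1.20 Å in the transition structure and to 1.21 Å after the turn. C4-C1 of compound P moves from 1.51 Å through 1.50 Å at the transition state to 1.51 Å. The nitrogen centre changes shape along the path: at the saddle point the total of the bond angles around N6 of compound P comes to about 345°; it is 360° before the turn and 359° after the turn. C1-C4 of compound P turns as well on the way, and N6-C3 of compound P turns as well on the way. Energies are gas-phase electronic energy, counted from the starting form. Passage requires a barrier of 18.7 kcal/mol for compound P. One starting conformer of each molecule was followed. The step of compound P ends 5.9 kcal/mol above its start, which leaves 12.8 kcal/mol for the reverse step of compound P. C12 and H7 of compound Q trade places: C12 is on the side of O11 before the turn, H7 after the turn. The torsion O11-C10-N7-H7 of compound Q is about 175° before the turn, 70° in the transition state and about 5° after the turn, and the torsion angle O11-C10-N7-C12 of compound Q moves from about 0° through -61° at the saddle to about -160°. At the saddle point C12 and H7 of compound Q straddle the carbonyl plane and lean toward O11. Before the turn C10-N7 of compound Q is 1.37 Å, at the transition state 1.44 Å, after the turn 1.37 Å, and C10-O11 of compound Q goes from 1.22 Å before the turn to 1.21 Å in the transition structure and to 1.22 Å after the turn. The sum of the three bond angles at N7 of compound Q reads about 340° at the transition state, against 360° before the turn and 359° after the turn. Before the turn the departure from flat about C12-N7 of compound Q is about 10°, at the saddle point about 35°, after the turn about 40°. C12-N7 of compound Q turns as well on the way, and the group joined through C10-C8 of compound Q turns as well. The path then demands a climb of 13.6 kcal/mol to the saddle point for compound Q. Counted from the start, the final form of compound Q is 3.0 kcal/mol higher, and the profile carries a return barrier of compound Q of 10.6 kcal/mol. The potential imitates ωB97M-V with def2-TZVPD. Both energy profiles are read from the same reference, the form drawn at the start of each path. From compound Q to compound P the barrier goes up by 5.1 kcal/mol. The bromoalkenyl group stands opposite the pyrazole ring at the carbonyl, and the propenone chain opposite the ether-linked ring system at the far end of the aryl ring. The molecules differ in more than the groups beside the axis. Each value above belongs to the path traced for its own drawing. Each molecule has a single located transition state here, and more may exist.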